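The step as drawn: `c12n[nH]c(c2[cH:6][cH:2]c(c1)NC(=O)Nc1cccc(c1)C(F)(F)F)C(N[C@H](C(N)=O)C)=O.[CH3:3]>>n1[nH]c(C(N[C@@H](C)C(=O)N)=O)c2[CH:6][C@H:2]([CH3:3])C(=Cc21)NC(=O)Nc1cc(ccc1)C(F)(F)F`. What sits on or next to the reacting atoms? C3 is the carbon of the methyl radical and bears three hydrogens. C2 and C6 are neighbouring ring carbons of the substrate, each with one hydrogen. The ring carbon beside C2 carries the nitrogen of a urea group, and the other nitrogen of that urea bears a phenyl ring with a trifluoromethyl group. On its other side, C6 is bonded to a carbon shared with the fused ring. That fused ring holds two adjacent nitrogens and a carbon bearing an amide group.

In kind, the step is an addition of a small carbon radical to a carbon of a six-membered aromatic ring.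

C2-C3 forms, and C2-C6 turns into a single bond. In the product, C2 bears the methyl group and its hydrogen, while C6 is the radical centre.

What has to be known? How far apart are C2 and C3 at the saddle, and how long is the ring bond there? The calculation returns C2-C3 of length 2.24 Å in the transition state, beside a C2-C6 length of 1.38 Å at the transition state. For comparison, the ring bond has C2-C6 of length 1.36 Å at the path's start and a C2-C6 distance of 1.50 Å at the product end of the path. The new bond has C2-C3 at 1.55 Å at the product end.

Before any energy is trusted, its source needs stating. A neural network potential named OrbMol v2 provided both geometries and energies. Values are gas-phase electronic energy, measured from the separate molecules. How high is the climb? The addition faces a 6.1 kcal/mol barrier. And where does the step finish? The calculation arrives at a reaction energy of -23.9 kcal/mol, between the isolated, relaxed molecules of both sides. The path was traced from a single initial conformer. The potential aims to copy ωB97M-V/def2-TZVPD. To agree with DFT on like steps, the energy of the separated reactants was raised by four tenths of a kcal/mol.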